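The five-membered ring `C/N=C1/CC(C)ON1` splits into propene and a three-membered ring: `C/N=[C:1]1\N[O:2][CH:4](C)[CH2:8]1>>C[CH:4]=[CH2:8].C/N=[C:1]1\N[O:2]1`. How high is the barrier, and how long are C1-O2, C8-C1 and C4-O2 at the transition state? On the convention: energies are given in electronic energy at B3LYP-D3/TZVP in the gas phase, unless something else is named, and a barrier is counted from the reactant as the data set optimised it on its own. Bond orders and charges are ours, at B3LYP-D3(BJ)/def2-SVP on the geometries of the RGD1 data set; the energies are that set's own, at B3LYP-D3/TZVP; the set assigned the saddle point to this reaction with a trained classifier, and it reports no path followed from it at a DFT level.

The solution begins with the drawn structures. In the reactant the ring holds C1, the ring nitrogen, O2, C4 and C8. C1 carries an exocyclic methylimine group, C4 carries a methyl group, and C8 is a methylene. In the products C4 and C8 belong to propene, and C1, the nitrogen and O2 make up a ring of three atoms. Between the two pictures C4-O2 breaks, C8-C1 breaks, and C1-O2 forms as a new bond. C4-C8 is drawn single in the reactant and double in propene, so it rises to a double bond. The reacting atoms C1, O2, C4 and C8 form a ring of four atoms at the saddle point.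

Three questions remain: what the step costs in energy, how high the barrier is, and how stretched each breaking bond is at the saddle point.

On the energy, the forecaster reasoned that an ordinary five-membered ring is exchanged for an alkene and a small, unfavourable ring. It reasoned that the products should therefore lie above the reactant and that the barrier should be large. The forecaster thought that the cost of the small ring would be largely present at the saddle point.

The calculation gives a 47.6 kcal/mol reaction energy in electronic energy at B3LYP-D3/TZVP in the gas phase (between the molecules of the two sides, each as the data set optimised it on its own). For the climb it gives a barrier in electronic energy at B3LYP-D3/TZVP in the gas phase (above the reactant as the data set optimised it on its own) that comes to 91.8 kcal/mol. On the barrier: the blind forecast of 58.0 kcal/mol for the barrier in electronic energy at B3LYP-D3/TZVP in the gas phase (above the reactant as the data set optimised it on its own) came out 33.8 kcal/mol too low. For the back reaction, propene adding to the three-membered ring, the calculation gives a reverse barrier of 44.1 kcal/mol in electronic energy at B3LYP-D3/TZVP in the gas phase (above the separate products, each as the data set optimised it on its own).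

On the bonds, the forecaster reasoned that the methyl group on C4 would stabilise the partial cationic and alkene character that appears there. It expected a clearly stretched C4-O2 for that reason. The forecaster pictured C8-C1 as a plain single bond that would be longer than C4-O2 at the saddle point, and it expected that bond to be the more nearly broken of the two.

The geometry of the saddle point shows 1.53 Å for C1-O2 and 1.69 Å for C8-C1 and 2.13 Å for C4-O2 at the transition state. On the carbon-oxygen bond that breaks: the forecast of 2.05 Å for C4-O2 came out 0.08 Å too short, which counts as a hit. On the carbon-carbon bond that breaks: the forecast of 2.25 Å for C8-C1 came out 0.56 Å too long.

How far has each bond changed at the saddle point? A word on the quantities used: bond orders are Wiberg bond orders in the IAO basis and charges are IAO charges, at B3LYP-D3(BJ)/def2-SVP on the data set's geometries. For the two breaking bonds, the bond order of C8-C1 at the transition state, 0.70, is larger than that of C4-O2, 0.27. As shares of the whole change, C4-O2 has made 71% of its change in bond order at the transition state, and C8-C1 has made 28% of its change in bond order. The forecaster's guess that C8-C1 would be the longer and more nearly broken of the two did not hold. For the new bond, C1-O2 has made 66% of its change in bond order. The bond within the propene fragment shows a bond order of 1.22 for C4-C8. Over the forming and breaking bonds, the three forming and breaking bonds have made 55% of their change in bond order on average, and this is a central transition state.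

Answer: a barrier of 91.8 kcal/mol in electronic energy at B3LYP-D3/TZVP in the gas phase (above the reactant as the data set optimised it on its own); C1-O2 at 1.53 Å and C8-C1 at 1.69 Å and C4-O2 at 2.13 Å at the transition state.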